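The forecaster thought at once of a dipole adding across a double bond in one step, with a five-membered ring as the result. The structures as drawn say this much: `[CH2:8]=[N+:2]=[N-:6]` and `[CH2:7]=[CH:3]N(C)C` join to give `CN(C)[CH:3]1[CH2:8][N:2]=[N:6][CH2:7]1`. The bond C8-C3 forms, and the bond N6-C7 forms as well. C3 is the alkene carbon that carries the dimethylamino group, and C7 is the methylene end of that alkene.

The forecaster reasoned that the amino group would push electron density toward C7. It reasoned that the filled orbital of the alkene should work with the empty orbital of the dipole, and that the large lobe of that empty orbital should sit on N6. The forecaster therefore expected the contact between N6 and C7 to be the tighter one at the saddle point, and it expected the contact between C8 and C3 to stay the longer one. On the barrier, the forecaster argued that both molecules would be nucleophilic in character and thus an unfavourable electronic pairing. It thought that bringing two molecules into one should add an entropy cost on top. On the position of the saddle point, the forecaster reasoned that trading two pi bonds for two sigma bonds should release much energy, so that the transition state should not be late. The forecaster concluded that a saddle point with such uneven contacts would be central overall.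

Now to the calculation, and names come before anything else: partner A is `[CH2:8]=[N+:2]=[N-:6]`, which bears N2, N6 and C8, and partner B is `[CH2:7]=[CH:3]N(C)C`, which bears C3 and C7. At the saddle point the reacting atoms close a ring of five atoms. The geometry is the place to start. On the carbon side, the optimised structure has C8-C3 measuring 2.30 Å at the transition state. The forecast of 2.45 Å for C8-C3 is 0.15 Å longer than the calculated value and counts as a hit. On the nitrogen side, the same structure shows N6-C7 measuring 2.17 Å. For this second contact, the forecast of 2.15 Å for N6-C7 is 0.02 Å shorter than the calculated value and counts as a hit.

Next comes the question of what it costs to get there. A word on conventions is needed for that: what follows is free energy (low modes after Grimme, 1 atm) at ωB97M-V/def2-TZVP on geometries from B3LYP-D3(BJ)/def2-SVP in the gas phase wherever nothing else is named, with each barrier counted from the separated molecules. Splitting the electronic energy into its parts, the calculation finds 24.1 kcal/mol of electronic energy to distort partner A into its transition-state shape at B3LYP-D3(BJ)/def2-SVP in the gas phase. The alkene side needs 9.4 kcal/mol of electronic energy to distort partner B into its transition-state shape at B3LYP-D3(BJ)/def2-SVP in the gas phase. Against these stands an electronic interaction energy of -15.3 kcal/mol between the two distorted partners at the transition state at B3LYP-D3(BJ)/def2-SVP in the gas phase. The orbitals of the two partners can be set side by side too: the gap from the HOMO of partner B to the LUMO of partner A at B3LYP-D3(BJ)/def2-SVP, 3.9 eV, is smaller than the gap from the HOMO of partner A to the LUMO of partner B at B3LYP-D3(BJ)/def2-SVP, 7.2 eV. For the climb itself, the computed result is a barrier of 35.1 kcal/mol in free energy (low modes after Grimme, 1 atm) above the separated molecules at ωB97M-V/def2-TZVP//B3LYP-D3(BJ)/def2-SVP in the gas phase. Set against that number, the blind forecast of 24.0 kcal/mol for the barrier in free energy (low modes after Grimme, 1 atm) above the separated molecules at ωB97M-V/def2-TZVP//B3LYP-D3(BJ)/def2-SVP in the gas phase lies 11.1 kcal/mol under the calculated value. Across the whole step the calculation gives a reaction energy in free energy (low modes after Grimme, 1 atm) between the separate, relaxed molecules of the two sides at ωB97M-V/def2-TZVP//B3LYP-D3(BJ)/def2-SVP in the gas phase that comes to -14.8 kcal/mol.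

What remains is how far along the bonds are at the saddle point. Here the definitions matter: the charges are IAO charges and the bond orders are of Wiberg's kind, in the IAO basis, at B3LYP-D3(BJ)/def2-SVP. For the carbon-carbon contact, C8-C3 stands at 36% of its change in bond order at the transition state, and for the nitrogen-carbon contact, N6-C7 stands at 37% of its change in bond order. The measure of how evenly the bonds change comes out as a synchronicity of 0.98 at the transition state. As for where the saddle point sits on the path, the blind forecast that the transition state would be central does not hold: this is an early transition state.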